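Hydrogen atoms and two methyl groups are all that the reacting atoms bear in `[CH:3]#[N+:1][NH-:4].C[C:2](C)=[CH2:8]>>C[C:2]1(C)[CH:3]=[N:1][NH:4][CH2:8]1`. One molecule is `[CH:3]#[N+:1][NH-:4]`, a chain of three atoms running C3, N1, N4. C3 carries one hydrogen, N4 carries one hydrogen, and N1 in the middle carries none. The formal charges are plus on N1 and minus on N4. The other molecule is `C[C:2](C)=[CH2:8]`. There C2 bears the two methyl groups and no hydrogen, while C8 is a methylene end with two hydrogens.

The step drawn here, read from left to right, is a 1,3-dipolar cycloaddition of a nitrile imine to an alkene.

Which atoms meet? The labels settle it: the carbon end of the chain goes to the carbon with the methyl groups, and the nitrogen end goes to the methylene end. Two bonds form. The new bond C3-C2 joins the hydrogen-bearing carbon of the chain to C2, and the new bond N4-C8 joins the charged nitrogen to the methylene carbon.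

What happens to the bonds already there? Nothing breaks as drawn, and every atom stays joined to its old neighbours. C3-N1 is drawn triple in the reactant and double in the product. C2-C8 drops to a single bond. The link between the two nitrogens is drawn single on both sides.

What does the product look like? It is `C[C:2]1(C)[CH:3]=[N:1][NH:4][CH2:8]1`. Counting round the drawn molecule gives C2, C3, N1, N4, C8 and back to C2, a ring of five atoms with two nitrogens side by side. Both formal charges are gone. C3 still carries its hydrogen and now sits between C2 and N1. N4 still carries its hydrogen and now sits between N1 and C8. C2 holds its two methyl groups and has four carbon neighbours. C8 remains a methylene group, now inside the ring.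

What shape do the reacting atoms take on the way there? At the saddle point, C3, N1, N4, C8 and C2 form a ring of five atoms.

A bond's progress is the share made of its change in Wiberg bond order from end to end of the path; the energies, electronic, in the gas phase, at B3LYP-D3(BJ)/def2-SVP, count from the complex of the two partners. The barrier comes to 14.4 kcal/mol, the reaction energy to -54.1 kcal/mol. The saddle point has C3-C2 at 2.29 Å (bond order 0.26) and N4-C8 at 2.41 Å (bond order 0.24). On the mean the two forming bonds have come 25% of their way at the saddle point; the 273 steps of its class computed alike show a median of 23%, eight of ten between 19% and 26%: this step lies at the upper edge of that span. Up to a reaction energy of -56.0 kcal/mol, their median, these steps make up the more downhill half, with saddle points at a median of 22%; the other half at 25%: in this class the bonds have come less far at the saddle points of the more downhill steps; this step is of the less downhill half. Three classes, computed alike and ordered by their median reaction energies, each with that median and, behind it, the median of how far the bonds have come at its saddle points: this step's own class, 273 steps: -56.0 kcal/mol, 23%; 415 steps of the kind a 1,3-dipolar cycloaddition of a nitrone to an alkene: -20.9 kcal/mol, 39%; 90 steps of the kind a retro-Diels-Alder loss of an alkyne from a 7-oxanorbornadiene to a furan: +11.2 kcal/mol, 60%.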